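The groups on the reacting atoms can be read straight off `[CH:9]#[N+:2][CH2-:3].C[C:5]#[C:4]Cc1ccccc1>>C[C:5]1=[C:4](Cc2ccccc2)[CH2:3][N:2]=[CH:9]1`: one hydrogen on C9, two hydrogens on C3, a methyl group on C5 and a benzyl group on C4. The step drawn here, read from left to right, is a 1,3-dipolar cycloaddition of a nitrile ylide to an alkyne. In the ylide `[CH:9]#[N+:2][CH2-:3]`, C9 is triple-bonded to N2, which bears the formal plus charge, while C3, a methylene end, bears the formal minus charge. In the alkyne `C[C:5]#[C:4]Cc1ccccc1`, C5 and C4 share the triple bond, and the methylene carbon of the benzyl group joins C4 to the phenyl ring. Two new bonds form. C9-C5 forms between the ylide carbon with one hydrogen and the alkyne carbon with the methyl group. C3-C4 forms between the methylene end and the alkyne carbon with the benzyl group. C5-C4, a triple bond on the left, is drawn as a double bond in `C[C:5]1=[C:4](Cc2ccccc2)[CH2:3][N:2]=[CH:9]1`. The link between C9 and N2 is likewise drawn triple on the left and double on the right. The product has a five-membered ring of four carbons and one nitrogen, and it carries no formal charge. The barriers told here are electronic energies, all at B3LYP-D3(BJ)/def2-SVP; the zero of every barrier is the separated molecules; a solvent model enters by single points alone, on the geometries optimised in the gas phase. This step's barrier stands at 9.6 kcal/mol in the gas phase and at 10.8 kcal/mol in a conductor-like polarizable continuum model of toluene: the change of medium shifts the barrier by +1.2 kcal/mol. Among the steps counted for the class, 305 in all, this change of medium moves the barrier by +1.0 kcal/mol in the median; +0.6 kcal/mol to +1.4 kcal/mol covers eight of ten steps; this step is one of the counted; it lies within that span. Where a further step of this class comes in, add 1.0 kcal/mol to its barrier in the gas phase to estimate the one in the conductor-like model of toluene; that estimate has a margin of 0.4 kcal/mol (so far does the span reach from its median); the margin is as wide as the shift scatters in the class and says nothing of a model's accuracy. This step's barrier by the rule is 9.6 kcal/mol plus 1.0 kcal/mol, which is 10.6 kcal/mol; in the conductor-like model of toluene the calculation finds 10.8 kcal/mol, and that leaves 0.2 kcal/mol, inside the margin; had nothing been added, 1.2 kcal/mol would lie between the two.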